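Start with what sits on the reacting carbons. The diene `Cl[C:9]1=[CH:2]C[CH:3]=[CH:4]1` is a five-membered ring whose two double bonds are joined through C9-C4; C9 carries a chlorine and is bonded to C2, while C3 and C4 carry only hydrogen. In the other partner, `[CH2:5]=[C:7](Cl)C=O`, C7 bears both a chlorine and the aldehyde group, and C5 is a plain methylene end. Two bonds form, C2-C7 and C3-C5. C2-C9, C4-C3 and C7-C5 each drop to a single bond, and C9-C4 rises to a double bond. The product `O=C[C@@]1(Cl)C[C@H]2C=C(Cl)[C@@H]1C2` is a bicycle with a methylene bridge. The path considered is endo, with the aldehyde partner s-cis, and the reacting atoms form a ring of six atoms at the saddle point.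

The forecaster reasoned that a diene locked in its ring should reach the saddle point cheaply. It reasoned that the aldehyde and the chlorine on C7 would pull electron density out of the alkene and ease the addition. The forecaster thought that the four substituents gathering at C7 would push the barrier up again. It expected the chlorine on C9 to matter hardly at all. For the reaction energy the forecaster argued that trading two pi bonds for two sigma bonds should release plenty of energy.

A word on conventions: barriers are counted from the separated molecules; unless something else is named they are given in electronic energy, in the gas phase, at ωB97M-V/def2-TZVP//B3LYP-D3(BJ)/def2-SVP. For this saddle point the calculation finds a barrier of 12.5 kcal/mol in electronic energy above the separated molecules at ωB97M-V/def2-TZVP//B3LYP-D3(BJ)/def2-SVP in the gas phase. The blind forecast of 17.0 kcal/mol for the barrier in electronic energy above the separated molecules at ωB97M-V/def2-TZVP//B3LYP-D3(BJ)/def2-SVP in the gas phase came out 4.5 kcal/mol too high. The product side comes with a reaction energy in electronic energy between the separate, relaxed molecules of the two sides at ωB97M-V/def2-TZVP//B3LYP-D3(BJ)/def2-SVP in the gas phase that comes to -31.6 kcal/mol. On that count, the blind forecast of -30.0 kcal/mol for the reaction energy in electronic energy between the separate, relaxed molecules of the two sides at ωB97M-V/def2-TZVP//B3LYP-D3(BJ)/def2-SVP in the gas phase came out 1.6 kcal/mol too high, which counts as a hit.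

The same saddle point carries other numbers as well: keeping the structures of the saddle point and of the minima on both sides as B3LYP-D3(BJ)/def2-SVP gave them, the barrier in electronic energy above the separated molecules in the gas phase is 5.2 kcal/mol at B3LYP-D3(BJ)/def2-SVP, 9.5 kcal/mol at B3LYP-D3(BJ)/def2-TZVP, 3.0 kcal/mol at PBE0-D3(BJ)/def2-SVP and 12.5 kcal/mol at ωB97M-V/def2-TZVP. Changing the basis set alone, going from B3LYP-D3(BJ)/def2-SVP to B3LYP-D3(BJ)/def2-TZVP//B3LYP-D3(BJ)/def2-SVP, in electronic energy in the gas phase, raises the barrier, counted from the separated molecules, by 4.3 kcal/mol. Changing the functional alone, going from B3LYP-D3(BJ)/def2-SVP to PBE0-D3(BJ)/def2-SVP//B3LYP-D3(BJ)/def2-SVP, in electronic energy in the gas phase, lowers the barrier, counted from the separated molecules, by 2.2 kcal/mol.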